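`C=[CH:9][N:3](N)[CH2:1][O:6]C`

Start with what sits on the reacting atoms as drawn: N3 carries an amino group, a vinyl group bonded through C9, and a methylene C1 that bears the methoxy oxygen O6, in `C=[CH:9][N:3](N)[CH2:1][O:6]C>>N[N:3]=[CH2:1].C=[CH:9][O:6]C`.

The steps of one class all share one pattern of changing bonds between the same elements; in this step a carbon-oxygen bond forms, a carbon-nitrogen bond breaks, a carbon-oxygen bond breaks and a carbon-nitrogen single bond becomes a double bond; the members are steps that start from one molecule, taken from two public data sets and computed anew. For the class it counts which bonds change and which of them share an atom, nothing else in the molecule; no member has more than 10 non-hydrogen atoms.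

The starting molecule is a hydrazine with both carbon substituents on one nitrogen, N3. C9 is the vinyl carbon bonded to N3, with one hydrogen and a double bond to the terminal methylene. C1 is a methylene that stands between N3 and O6, so it is the one carbon bonded to both nitrogen and oxygen. O6 is an ether oxygen with a methyl group on its other side. C9 and O6 are unbonded in the reactant and lie three bonds apart along the chain through N3 and C1.

In this step C9-O6 forms, N3-C9 breaks, C1-O6 breaks, and C1-N3 rises to a double bond. At the saddle point C9, N3, C1 and O6 form a ring of four atoms. One molecule gives two. The hydrazone `N[N:3]=[CH2:1]` is new in its double bond C1-N3, with N3 bearing the amino group and C1 two hydrogens. The vinyl ether `C=[CH:9][O:6]C` is new in its bond C9-O6, with O6 bearing the vinyl group and the methyl group.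

B3LYP-D3(BJ)/def2-SVP for energies, geometries and harmonic frequencies alike, an ideal gas at 298.15 K and 1 atm; in this class one molecule passes through the saddle point, and barriers count from the minimum at the reactant end of the path. A free energy of activation holds more than the electronic barrier: the changes in zero-point energy and thermal enthalpy, and the entropy change times minus the temperature. This step's barrier goes from 88.0 kcal/mol in electronic energy to 84.0 kcal/mol in free energy: by -4.0 kcal/mol. The entropy term alone comes to -0.2 kcal/mol: a single molecule keeps its translation and nearly all its rotation on the way to the saddle point. -2.9 kcal/mol is the median correction over 134 of the class's steps, and -4.4 kcal/mol to -1.5 kcal/mol holds four in five of them; the step told here lies inside that range. The rule to carry over: electronic barrier less 2.9 kcal/mol gives the barrier in free energy, within 1.5 kcal/mol for at least four in five counted steps. On this step the rule predicts 85.1 kcal/mol, the calculation finds 84.0 kcal/mol, 1.1 kcal/mol away, inside the margin.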